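`Clc1ccc(/[CH:9]=[S+:7]/[O-:5])cc1.FC(F)(F)[C:1]#[CH:8]>>FC(F)(F)[C:1]1=[CH:8][C@H:9](c2ccc(Cl)cc2)[S:7][O:5]1`

`Clc1ccc(/[CH:9]=[S+:7]/[O-:5])cc1.Br[C:1]#[CH:8]>>Clc1ccc([C@H:9]2[S:7][O:5][C:1](Br)=[CH:8]2)cc1`

As drawn, from left to right, either reaction is a 1,3-dipolar cycloaddition of a sulfine (a thiocarbonyl oxide) to an alkyne.

Notes to self, starting with what stays the same. The trifluoromethyl member and the bromo member use one and the same sulfine. C9 carries a hydrogen and a phenyl ring with chlorine para to C9. C9 is double-bonded to S7, and S7 is bonded to O5, with the formal plus charge on S7 and the formal minus charge on O5. The partner in both is a terminal alkyne: C1 is triple-bonded to C8, and C8 carries a hydrogen.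

The bond changes are also shared. Two new bonds form, C9-C8 and O5-C1, one at each end of the three-atom unit. C9-S7 drops to a single bond. C8-C1 drops to a double bond. No bond breaks as drawn.

One group is changed, and it stands on C1: a trifluoromethyl group, attached through its carbon, in the trifluoromethyl member, and a bromine atom in the bromo member. That puts it directly on an atom that gains a bond. The chlorophenyl ring is common to both and lies on C9.

Each product is a neutral five-membered ring of O5, C1, C8, C9 and S7. C1 carries the changed group and is joined to O5 and, by the double bond, to C8. C9 carries its hydrogen and the chlorophenyl ring and is joined to S7.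

Every barrier below is an electronic energy in the gas phase; both members' barriers are counted from the separated molecules; at 1.0 kcal/mol or less a gap counts as too close to call; no structure is optimised anew for either level: the geometries are those of B3LYP-D3(BJ)/def2-SVP.

At M06-2X/def2-TZVP, the trifluoromethyl member has a barrier of 17.7 kcal/mol and the bromo member one of 20.4 kcal/mol; between the two lies a gap of 2.7 kcal/mol, the trifluoromethyl member being the lower.

The trifluoromethyl member's barrier stands at 17.0 kcal/mol and the bromo member's at 19.3 kcal/mol at ωB97M-V/def2-TZVP; between the two lies a gap of 2.3 kcal/mol, the trifluoromethyl member being the lower.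

With the change of level the trifluoromethyl member's barrier moves by -0.7 kcal/mol and the bromo member's by -1.1 kcal/mol: the gap (the bromo member's barrier less the trifluoromethyl member's) goes from +2.7 kcal/mol to +2.3 kcal/mol and so moves by 0.4 kcal/mol.

Among 566 counted pairs that 461 reactions of the class form, a barrier's move has a median size of 0.6 kcal/mol, a gap's move one of 0.2 kcal/mol, and eight of ten gaps move by no more than 0.5 kcal/mol; among the 259 pairs with a called gap at M06-2X/def2-TZVP the order is the same at ωB97M-V/def2-TZVP for 251, the other way round for none and too close to call for 8; the count takes in this pair too.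

Should a further pair of this class come up, carry the gap over from M06-2X/def2-TZVP to ωB97M-V/def2-TZVP unchanged and allow 0.5 kcal/mol, which covers eight cases of ten; a barrier by itself moves by 0.6 kcal/mol in the median, at least twice as far as a gap (0.2 kcal/mol); how true either level is lies outside these numbers.

Worked on this pair: a move of 0.4 kcal/mol, within the allowance of 0.5 kcal/mol; and the order stands: the lower barrier is the trifluoromethyl member's at M06-2X/def2-TZVP and at ωB97M-V/def2-TZVP.

How often such an estimate holds was counted on some computed cases of the class; for further cases it may hold less often.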